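Two bonds have to be made in `CC/[CH:7]=[CH:3]/[CH:9]=[CH2:2].CC(=O)/[CH:8]=[CH:5]/Cl>>CC[C@H:7]1[CH:3]=[CH:9][CH2:2][C@@H:8](C(C)=O)[C@@H:5]1Cl`: C2-C8 and C7-C5. As drawn, from left to right, this step is a Diels-Alder reaction. C2 is the methylene end of the chain and C7 is the carbon that carries the ethyl group; C8 carries the acetyl group and C5 carries the chlorine. C2-C9 drops to a single bond, C3-C7 drops to a single bond and C8-C5 drops to a single bond, while C9-C3 rises to a double bond. Six carbons, C7, C3, C9, C2, C8 and C5, end up in one ring. The optimised transition state is endo, with the acetyl carbonyl group s-cis to the C8-C5 double bond and the reacting atoms in a ring of six atoms.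

How high is the barrier of this step? From which point on the path is its height counted, and how does the number respond to the level of theory and to a continuum solvent?

For a first number, here the level is ωB97M-V/def2-TZVP//B3LYP-D3(BJ)/def2-SVP in the gas phase, energies are told in electronic energy and a barrier is measured from the separated molecules, save where something else is named. On that footing the calculation gives a 16.5 kcal/mol barrier at ωB97M-V/def2-TZVP//B3LYP-D3(BJ)/def2-SVP in the gas phase, in electronic energy, above the separated molecules.

Separated molecules are one possible zero. The same saddle point then carries a 19.5 kcal/mol barrier at ωB97M-V/def2-TZVP//B3LYP-D3(BJ)/def2-SVP in the gas phase, in electronic energy, above the complex of the two partners. How far apart do the two zeros lie at the level of the geometries? Counted from the complex of the two partners the barrier in electronic energy at B3LYP-D3(BJ)/def2-SVP in the gas phase is 4.9 kcal/mol higher than counted from the separated molecules. Keep basis-set superposition in mind: with a double-zeta basis, partners that sit close use each other's basis functions, so the complex and the saddle point both come out a few kcal/mol too low relative to the separated molecules.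

The next question concerns the method applied to structures that stay fixed. The barrier in electronic energy above the separated molecules in the gas phase, always with the saddle point and the minima on both sides as optimised at B3LYP-D3(BJ)/def2-SVP, comes to 10.0 kcal/mol at B3LYP-D3(BJ)/def2-SVP, 9.9 kcal/mol at B3LYP-D3(BJ)/6-31G(d), 11.9 kcal/mol at PBE0-D3(BJ)/def2-TZVP, 16.4 kcal/mol at ωB97X-D/6-311+G(d,p) and 16.5 kcal/mol at ωB97M-V/def2-TZVP. Each method can also be set against the one that produced the geometries. Taken one at a time, with B3LYP-D3(BJ)/def2-SVP as the reference, B3LYP-D3(BJ)/6-31G(d)//B3LYP-D3(BJ)/def2-SVP moves the barrier, counted from the separated molecules, by no more than 0.1 kcal/mol, in electronic energy in the gas phase: the two values count as about the same. In a second comparison, with B3LYP-D3(BJ)/def2-SVP as the reference, PBE0-D3(BJ)/def2-TZVP//B3LYP-D3(BJ)/def2-SVP gives a barrier, counted from the separated molecules, that is 1.9 kcal/mol higher, in electronic energy in the gas phase. In a third comparison, with B3LYP-D3(BJ)/def2-SVP as the reference, ωB97X-D/6-311+G(d,p)//B3LYP-D3(BJ)/def2-SVP gives a barrier, counted from the separated molecules, that is 6.4 kcal/mol higher, in electronic energy in the gas phase.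

Last come two solvents, each treated with two continuum models. For the first solvent, going from the gas phase to a conductor-like polarizable continuum model of toluene at B3LYP-D3(BJ)/def2-SVP, in electronic energy, moves the barrier, counted from the separated molecules, by 0.3 kcal/mol: the two values count as about the same. With its second model, going from the gas phase to the SMD (solvation model based on density) continuum model of toluene at B3LYP-D3(BJ)/def2-SVP, in electronic energy, raises the barrier, counted from the separated molecules, by 1.1 kcal/mol. The other solvent receives the same two treatments. In the first of them, going from the gas phase to a conductor-like polarizable continuum model of acetonitrile at B3LYP-D3(BJ)/def2-SVP, in electronic energy, moves the barrier, counted from the separated molecules, by 0.6 kcal/mol: the two values count as about the same. In the second, going from the gas phase to the SMD (solvation model based on density) continuum model of acetonitrile at B3LYP-D3(BJ)/def2-SVP, in electronic energy, moves the barrier, counted from the separated molecules, by 0.9 kcal/mol: the two values count as about the same.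

The path ends at `CC[C@H]1C=CC[C@@H](C(C)=O)[C@@H]1Cl`. The step shows a -37.1 kcal/mol reaction energy at B3LYP-D3(BJ)/def2-SVP in the gas phase, in electronic energy, between the minima at the two ends of the path. It closes with a -40.9 kcal/mol reaction energy at ωB97M-V/def2-TZVP//B3LYP-D3(BJ)/def2-SVP in the gas phase, in electronic energy, between the minima at the two ends of the path.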